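The forecaster thought of charge on seeing `c1c(c(c2cccc(c2[n:5]1)C)O)C(=O)NC1CCCCC1.C([CH2:9][Br:7])=C>>C1CCCCC1NC(=O)c1c(c2c(c(ccc2)C)[n+:5]([CH2:9]C=C)c1)O.[Br-:7]`. Two neutral partners would give a separated cation and anion, with nothing around them to ease the growing charge, and that should weigh on the barrier.

The change drawn is an SN2 attack on an alkyl halide by the ring nitrogen of a pyridine-type ring. The substrate is `[n:5]1c2c(C)cccc2c(O)c(C(=O)NC2CCCCC2)c1` and the allyl bromide is `[CH2:9](C=C)[Br:7]`. N5 is the ring nitrogen of the substrate, and C9 is the methylene carbon that carries Br7. The bond N5-C9 forms and C9-Br7 breaks. In the product N5 carries the positive formal charge, and Br7 stands alone as bromide.

The forecaster reasoned that the neighbouring double bond would overlap with the p-like orbital at C9. That overlap should lower the barrier relative to a simple alkyl bromide and should favour a somewhat loose transition state. The forecaster judged the quinoline nitrogen a moderate nucleophile. The amide group should reduce its donor power slightly, while the hydroxyl group should return some electron density. The methyl group peri to N5 was thought to hinder the approach to the lone pair. That should cost some energy and should keep the forming bond from becoming very short. Polarised hydrogens near the departing bromide should stabilise it, but the forecaster reasoned that the reactants would have some of these contacts too, so the gain should be partial. The forecaster concluded with one value for the barrier and one length for each changing bond.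

Behind the structures and energies stands OrbMol v2, which is a neural network potential. Barriers count from the complex of the two partners, in gas-phase electronic energy, unless noted. For the step itself the computation returns a barrier of 36.0 kcal/mol. The blind guess of 21.0 kcal/mol for the barrier lies 15.0 kcal/mol under the calculated value. A single initial conformer underlies the barrier.

The bonds at the transition state come next. GFN2-xTB supplied the Wiberg bond orders and the charges. The calculation assigns a bond order of 0.41 for N5-C9 in the transition state and a bond order of 0.38 for C9-Br7. On the side of the charges, the substrate has given up charge at the transition state, and the allyl bromide has taken up charge at the saddle point.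

The geometry of the breaking bond is the next question. The optimised structures have C9-Br7 at 1.96 Å in the path's first minimum and C9-Br7 measuring 2.63 Å at the transition state. The guess of 2.50 Å for C9-Br7 is 0.13 Å shorter than the calculated value. The new bond appears with N5-C9 at 1.49 Å in the path's last minimum and N5-C9 measuring 1.94 Å in the transition state. The forecast of 2.03 Å for N5-C9 is 0.09 Å longer than the calculated value. The potential aims to copy ωB97M-V with def2-TZVPD.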